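Notes to self on this one. Start at the reactant end of the path, where no bond has changed yet and the two partners are still apart. The whole step as drawn, with labels on the reacting atoms: `C[c:5]1[n:9][n:8][cH:11][n:7][n:6]1.CC(C)C[CH:3]=[CH2:4]>>CC(C)C[C@@H:3]1[C@@H:11]2[N:8]=[N:9][C@@:5](C)([N:6]=[N:7]2)[CH2:4]1`. The step drawn here, read from left to right, is a Diels-Alder reaction of an azine with an alkene.

Take the azine on its own: `C[c:5]1[n:9][n:8][cH:11][n:7][n:6]1`. It is a six-membered ring of four nitrogens and two carbons. Going round, the ring runs C5, N6, N7, C11, N8, N9 and back to C5. So C5 and C11 are the two ring carbons, kept apart on each side by a pair of nitrogens. C5 bears a methyl group. C11 bears a hydrogen.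

Now the alkene: `CC(C)C[CH:3]=[CH2:4]`. The double bond is C3 to C4. C4 is a methylene end with two hydrogens. C3 bears one hydrogen and an isobutyl group, attached through its methylene carbon, with the branch point one carbon further out.

Next, what the labels say. Two bonds form: C5-C4 and C11-C3. So the methyl-bearing carbon of the azine is joined to the methylene end of the alkene, and the hydrogen-bearing carbon is joined to the carbon with the isobutyl group. C4-C3 drops to a single bond. On the C5 side of the ring, C5-N6 drops to a single bond and C5-N9 drops to a single bond. On the C11 side, N7-C11 drops to a single bond and N8-C11 drops to a single bond. N6-N7 rises to a double bond. N9-N8 rises to a double bond. No bond breaks outright, and no atom leaves: every atom of both partners is still there in the product.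

That product is `CC(C)C[C@@H:3]1[C@@H:11]2[N:8]=[N:9][C@@:5](C)([N:6]=[N:7]2)[CH2:4]1`. It is a bridged bicycle with C5 and C11 as bridgeheads, linked by three bridges of two atoms each: N6 and N7, N9 and N8, C4 and C3. C5 now carries the methyl group, N6, N9 and C4. C11 carries its hydrogen, N7, N8 and C3. C3 keeps its hydrogen and the isobutyl group, and C4 stays a methylene, now between C3 and C5.

Counted from the complex of the two partners, the energies are electronic, at B3LYP-D3(BJ)/def2-SVP in the gas phase; how far a bond has come is measured by the share made of its change in Wiberg bond order from end to end of the path. This step's barrier is 14.6 kcal/mol and its reaction energy -17.5 kcal/mol. At the saddle point C5-C4 measures 2.13 Å (bond order 0.38) and C11-C3 measures 2.16 Å (bond order 0.35). 39%: so far, on the mean, the two forming bonds have come at the saddle point; over 422 steps of the class, computed alike, the median is 42%, and the middle eight tenths run from 39% to 45%: this step lies at the lower edge of that span, within a point of its end. Up to a reaction energy of -5.7 kcal/mol, their median, these steps make up the more downhill half, with saddle points at a median of 41%; the other half at 44%: in this class the bonds have come less far at the saddle points of the more downhill steps; this step is of the more downhill half. Three classes, computed alike and ordered by their median reaction energies, each with that median and, behind it, the median of how far the bonds have come at its saddle points: a loss of carbon dioxide from a dioxazolone to an isocyanate (the Lossen type), 259 steps: -46.1 kcal/mol, 45%; a hetero-Diels-Alder reaction of a diene with a heterodienophile, 617 steps: -15.4 kcal/mol, 43%; this step's class, 422 steps: -5.7 kcal/mol, 42%. In this step's class the bonds have come within 3 points of the class's median in eight of ten or more of the steps: so much to allow for on a next step of the class; less far the more downhill that next step is. At the more reliable ωB97M-V/def2-TZVP the median reaction energy for this step's class would be about -12 kcal/mol in place of -5.7 kcal/mol.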